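`CC[CH:8]=[N+:2]=[N-:1].CCO[C:3]#[CH:9]>>CCO[C:3]1=[CH:9][N:1]=[N:2][C@H:8]1CC`

`CC[CH:8]=[N+:2]=[N-:1].COC[C:3]#[CH:9]>>CC[C@H:8]1[N:2]=[N:1][CH:9]=[C:3]1COC`

Each of the two reactions drawn here, read from left to right, is a 1,3-dipolar cycloaddition of a diazo compound to an alkyne.

One group separates the two drawings, and it sits on C3 of the alkyne: the ethoxy member has an ethoxy group there, the methoxymethyl member a methoxymethyl group. In the ethoxy member the oxygen is bonded straight to C3; in the methoxymethyl member a methylene carbon stands between C3 and the oxygen. C3 is one of the atoms that gains a new bond, so the changed group sits directly on a reacting carbon. The partner is the same in both: a diazo compound whose C8 carries an ethyl group and one hydrogen and is joined to N2, which bears the positive charge, and N2 in turn to N1, which bears the negative charge. The other alkyne carbon, C9, carries a hydrogen. Two bonds form: C8-C3 and N1-C9. No bond breaks outright. C8-N2 drops to a single bond, and C3-C9 drops to a double bond. Each product is a ring of five atoms, C3, C9, N1, N2 and C8, with a double bond between the two nitrogens. C8 is now a ring carbon holding the ethyl group and its hydrogen, and the varied group stays on C3.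

For either member a barrier is the height above the separated molecules; one set of geometries, from B3LYP-D3(BJ)/def2-SVP, serves both levels; the kind of energy and the medium stay the same throughout: electronic energy, in the gas phase; a gap is called only where it is larger than 1.0 kcal/mol.

The ethoxy member's barrier stands at 13.9 kcal/mol and the methoxymethyl member's at 15.0 kcal/mol at M06-2X/def2-TZVP; the gap is 1.1 kcal/mol, and the lower barrier is the ethoxy member's.

At ωB97M-V/def2-TZVP, the ethoxy member has a barrier of 12.3 kcal/mol and the methoxymethyl member one of 13.6 kcal/mol: the two lie 1.3 kcal/mol apart, and the ethoxy member has the lower barrier.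

Between M06-2X/def2-TZVP and ωB97M-V/def2-TZVP the two barriers move by -1.6 kcal/mol (the ethoxy member) and -1.4 kcal/mol (the methoxymethyl member); with its sign, as the methoxymethyl member's barrier less the ethoxy member's, the gap reads +1.1 kcal/mol and then +1.3 kcal/mol: a move of 0.2 kcal/mol.

With 412 pairs of 386 reactions of this class counted, a barrier's move has a median size of 1.7 kcal/mol, a gap's move one of 0.2 kcal/mol, and eight of ten gaps move by no more than 0.5 kcal/mol; among the 314 pairs with a called gap at M06-2X/def2-TZVP the order is the same at ωB97M-V/def2-TZVP for 297, the other way round for none and too close to call for 17; this pair is one of those counted.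

If a further pair of this class is in question, the gap at ωB97M-V/def2-TZVP is estimated as the gap at M06-2X/def2-TZVP, plus or minus 0.5 kcal/mol in eight cases of ten; the barriers themselves move at least twice as far: 1.7 kcal/mol in the median against 0.2 kcal/mol; these numbers leave aside how near either level comes to the truth.

The gap of this pair moves by 0.2 kcal/mol, which lies within the 0.5 kcal/mol that covers eight cases of ten; the order of the two holds, with the ethoxy member the lower at M06-2X/def2-TZVP as at ωB97M-V/def2-TZVP.

How often such an estimate holds was counted on some computed cases of the class; for further cases it may hold less often.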